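`[CH:4]#[N+:1][O-:3].C[C:6]1=[CH:5]CCC1=O`

Student: What changes in the ring closure of `C#[N+][O-]` with a five-membered ring ketone when the methyl group on C6 is replaced by a methoxycarbonyl group?

Tutor: Begin with the bonds that have to be made and broken. Here is the methyl reaction: `[CH:4]#[N+:1][O-:3].C[C:6]1=[CH:5]CCC1=O>>C[C@@:6]12C(=O)CC[C@@H:5]1[CH:4]=[N:1][O:3]2`. Two bonds form, C4-C5 and O3-C6, while N1-C4 drops from a triple to a double bond and C5-C6 drops to a single bond. The atoms N1, O3, C4, C5 and C6 end up in a new ring of five atoms. The second reaction, `[CH:4]#[N+:1][O-:3].COC(=O)[C:6]1=[CH:5]CCC1=O>>COC(=O)[C@:6]12C(=O)CC[C@H:5]1[CH:4]=[N:1][O:3]2`, has the same reacting atoms and differs only in the group on C6. That group therefore sits directly on a reacting atom, one that gains a bond to O3.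

Three questions are open now. What happens to the barrier? Which of the two new bonds responds to the change? Where on the reacting atoms does the charge differ?

Take the barrier to begin with, and fix the convention: unless something else is named, an energy here is an electronic energy at ωB97M-V/def2-TZVP on geometries from B3LYP-D3(BJ)/def2-SVP in the gas phase, and a barrier is counted from the separated molecules. The calculation finds that going from the methyl member to the methoxycarbonyl member lowers the barrier in electronic energy above the separated molecules at ωB97M-V/def2-TZVP//B3LYP-D3(BJ)/def2-SVP in the gas phase by 2.2 kcal/mol, from 15.6 kcal/mol to 13.4 kcal/mol.

Now look at each transition state, with one more convention in hand: by bond order is meant the Wiberg bond order in the IAO basis, by charge the IAO charge, at B3LYP-D3(BJ)/def2-SVP. Start with the new bond at the carbon that carries the group: the two members are about the same in the O3-C6 distance and the charge on C4, all at the transition state. The optimised structure of the methyl member has lengths of 2.14 Å for C4-C5 and 2.48 Å for O3-C6 at the transition state of the methyl member, and that of the methoxycarbonyl member has lengths of 2.07 Å for C4-C5 and 2.47 Å for O3-C6 at the transition state of the methoxycarbonyl member. Then comes the other new bond, at the neighbouring carbon, where C4-C5 at the transition state of the methyl member, 2.14 Å, is longer than that bond at the transition state of the methoxycarbonyl member, 2.07 Å.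

Which of the two new bonds has come further in each member? C4-C5 is further along than O3-C6 at the transition state of the methyl member, and at the transition state of the methoxycarbonyl member, C4-C5 is further along than O3-C6. As for the position along the path, the transition state is early in both members.

What about the charges? On the carbon that bears the group, the charge on C6 at the transition state of the methyl member, -0.01 e, is more positive than that at the transition state of the methoxycarbonyl member, -0.10 e. At its neighbour, the charge on C5 at the transition state of the methoxycarbonyl member, -0.09 e, is more positive than that at the transition state of the methyl member, -0.13 e. At the oxygen that attacks C6, the charge on O3 at the transition state of the methoxycarbonyl member, -0.27 e, is more positive than that at the transition state of the methyl member, -0.30 e.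

Where does each step end? The methyl reaction comes to a reaction energy for the methyl member of -42.7 kcal/mol in electronic energy between the separate, relaxed molecules of the two sides at ωB97M-V/def2-TZVP//B3LYP-D3(BJ)/def2-SVP in the gas phase. The methoxycarbonyl reaction comes to a reaction energy for the methoxycarbonyl member of -41.7 kcal/mol in electronic energy between the separate, relaxed molecules of the two sides at ωB97M-V/def2-TZVP//B3LYP-D3(BJ)/def2-SVP in the gas phase.

The geometries carry energies of their own as well, and in the calculation the barrier in electronic energy above the separated molecules at B3LYP-D3(BJ)/def2-SVP in the gas phase for the methoxycarbonyl member, 7.8 kcal/mol, is lower than that for the methyl member, 10.1 kcal/mol.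

Does the C4-C5 distance go along with the barrier here?

In this pair the lower barrier in electronic energy above the separated molecules at ωB97M-V/def2-TZVP//B3LYP-D3(BJ)/def2-SVP in the gas phase goes with the shorter C4-C5 distance at the transition state.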